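Here is the molecule: `C[CH2:9][c:5]1n[n:11][c:10](-[c:2]2ccc(-c3ccccc3)c[cH:3]2)[n:8]1-[c:6]1[c:1]2[cH:12]cccc2nc[cH:7]1`. Start at the far end of the drawing, at the outer phenyl ring. It sits para on a second benzene ring, and that pair makes a biphenyl group. The inner ring joins through C2 to C10 of a five-membered triazole, a ring that holds three nitrogens, N8 and N11 among them. Walk on round the triazole and C5 carries an ethyl group, with H9 on its methylene carbon. N8 sits between C5 and C10, and it is bonded to C6 on the pyridine half of a quinoline. H12 lies on the benzene half of that quinoline, one carbon along from C1. That bond, N8-C6, is the moving part. The motion is the passage of two joined aromatic rings through one plane. Around N8-C6, C1 belongs to a fused ring, C7 bears a hydrogen, C5 bears a methylene carbon and C10 bears an aryl ring. In the flat form C5 lines up with C7, and C10 with C1. Energies and structures come from a neural network potential named OrbMol v2.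

The forecaster, given only the drawing, reasoned that with substituents on all flanking positions but C7, conjugation across the bond could not compete with the clash, and placed the start near perpendicular. It allowed a small tilt away from that, as the two sides of the quinoline were unequal and the aryl group could stack a little against the quinoline face. In the flat form it saw the ethyl group passing H7 while the aryl group passed the peri hydrogen H12, and it judged the second contact the harder one. It then counted the reliefs: the aryl group could turn its thin face to the quinoline, the ethyl group could swing its methyl out of the plane, and the exterior angles of the five-membered ring splayed both groups away. Bonds could bend and rings could buckle as well. The forecaster concluded that these reliefs held the barrier below that of a comparable fully ortho-substituted biaryl built from six-membered rings, while the peri contact still kept it substantial, enough for slowly interconverting atropisomers.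

The potential approximates ωB97M-V with def2-TZVPD. The numbers below follow the turn from one end to the other. Values are gas-phase electronic energy, counted from the starting form. The calculation finds a barrier of 28.0 kcal/mol. The barrier belongs to a single initial conformer. The forecast of 27.0 kcal/mol for the barrier turned out 1.0 kcal/mol too low. The end lies at 0.1 kcal/mol against the start, which counts as level. The twist about N8-C6 is about 65° at the outset, 15° at the top and about 70° at the finish. On the twist at the start the forecaster offered 84°, which is about 19° too wide. The dihedral angle C5-N8-C6-C1 is 169° at the top. Look next at the two passing points. Where C5 passes C7, H9···H7 closes to 1.89 Å at the top. At the top, where C10 meets C1, C2···H12 is down to 2.16 Å. Then look at the frame around the moving bond. N8-C6 runs from 1.42 Å through 1.44 Å at the top to 1.42 Å. The angle N8-C6-C1 passes from 120° through 128° at the top to 120°. A turn about C10-C2 comes with the motion. Only this passage was computed, not the one that brings C5 past C1.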